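`C[c:4]1[n:11][n:8][cH:7][n:10][n:1]1.C/[CH:3]=[CH:2]/C>>C[C@@:4]12[N:11]=[N:8][C@@H:7]([N:10]=[N:1]1)[C@@H:2](C)[C@@H:3]2C`

`C[c:4]1[n:11][n:8][cH:7][n:10][n:1]1.COB(OC)/[CH:3]=[CH:2]/C>>COB(OC)[C@@H:3]1[C@:4]2(C)[N:11]=[N:8][C@@H:7]([N:10]=[N:1]2)[C@H:2]1C`

The two reactions drawn here belong to one class: read from left to right, each is a Diels-Alder reaction of an azine with an alkene or allene.

The single change between the two structures lies on C3, one of the two alkene carbons: the methyl member has a methyl group there, and the dimethoxyboryl member has a dimethoxyboryl group, a boron atom that carries two methoxy groups and is bonded directly to C3. The azine is the same molecule in both reactions. It is a six-membered ring of four nitrogen atoms and two carbon atoms. Around the ring the atoms run C4, N11, N8, C7, N10, N1; C4 bears a methyl group and C7 a hydrogen. In the alkene partner, the double bond joins C3 and C2, each of which bears one hydrogen, and C2 bears a methyl group in both members. In both reactions two bonds form, C4-C3 and C7-C2, and none breaks as drawn. C3-C2 drops to a single bond. C4-N1, C4-N11, N10-C7 and N8-C7 drop to single bonds, while N1-N10 and N11-N8 rise to double bonds. The varied group therefore stands on a reacting atom: C3 gains a bond to C4. Each product is a bicyclic molecule with bridgeheads C4 and C7, linked by three bridges of two atoms each: N11-N8, N1-N10 and C3-C2. The bridgehead C4 keeps its methyl group, and the varied group stays on C3.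

The energies at both levels rest on the geometries optimised at B3LYP-D3(BJ)/def2-SVP; all barriers here are electronic energies in the gas phase; the two barriers have the same kind of zero: the separated molecules; gaps of 1.0 kcal/mol or less are left uncalled. The barriers at B3LYP/def2-SVP are 21.5 kcal/mol for the methyl member and 21.4 kcal/mol for the dimethoxyboryl member, a gap of 0.1 kcal/mol: too close to call. The methyl member comes to a barrier of 10.4 kcal/mol at B3LYP-D3(BJ)/def2-SVP, the dimethoxyboryl member to one of 8.0 kcal/mol; between the two lies a gap of 2.4 kcal/mol, the dimethoxyboryl member being the lower. The barriers move by -11.1 kcal/mol for the methyl member and by -13.4 kcal/mol for the dimethoxyboryl member between B3LYP/def2-SVP and B3LYP-D3(BJ)/def2-SVP; the dimethoxyboryl member's barrier less the methyl member's makes a gap of -0.1 kcal/mol before the change and of -2.4 kcal/mol after, a move of 2.3 kcal/mol. Taking the counted pairs of the class together, 319 pairs of 277 reactions, by size, the median move is 10.9 kcal/mol for a barrier and 0.9 kcal/mol for a gap, and eight gaps of ten move by 2.1 kcal/mol or less; 210 of the pairs have a gap that is called at B3LYP/def2-SVP: at B3LYP-D3(BJ)/def2-SVP the order is kept in 143 of these, turned round in 3 and too close to call in 64; this pair is one of those counted. When a further pair of the class is taken up, take the gap at B3LYP/def2-SVP as the estimate of the gap at B3LYP-D3(BJ)/def2-SVP, usually to within 2.1 kcal/mol; against a gap's 0.9 kcal/mol, a barrier's own median move is 10.9 kcal/mol: twice as much or more; what is counted is what the change of level does to a pair's gap, not the error of either level. With 2.3 kcal/mol, the move of this pair's gap lies beyond the allowance of 2.1 kcal/mol; too close to call at B3LYP/def2-SVP, the pair's order is called at B3LYP-D3(BJ)/def2-SVP: the dimethoxyboryl member has the lower barrier.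

How often such an estimate holds was counted on some computed cases of the class; for further cases it may hold less often.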